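Exam question: for the step `CS/[CH:1]=[CH:2]/[CH:5]=[CH2:8].N#C[C:4](C#N)=[CH2:9]>>CS[C@H:1]1[CH:2]=[CH:5][CH2:8][C:4](C#N)(C#N)[CH2:9]1`, how far does the computed barrier differ from level to level when the structures stay those of one optimisation?

The ring of atoms in which the bonds change has six members at the saddle point: C1, C2, C5, C8, C4 and C9. Four of them come from `[CH2:8]=[CH:5]/[CH:2]=[CH:1]/SC`, the chain C1, C2, C5, C8, with the methylthio group on C1 and a methylene end at C8. The other two come from `[CH2:9]=[C:4](C#N)C#N`, where C4 bears both cyano groups and C9 is the methylene end. C8-C4 forms and C1-C9 forms, so two new bonds close the ring. C5-C2 rises to a double bond. C8-C5 drops to a single bond, C2-C1 drops to a single bond, and C4-C9 drops to a single bond. The drawn product `CS[C@H:1]1[CH:2]=[CH:5][CH2:8][C:4](C#N)(C#N)[CH2:9]1` is a carbon ring of six atoms, with the sulfur on C1 and both cyano groups on C4. The step drawn here, read from left to right, is a Diels-Alder reaction.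

The saddle point and the minima on both sides were optimised at B3LYP-D3(BJ)/def2-SVP, in the gas phase. Every other level here is a single point on those structures. Three questions are open. What does each of the other levels do to the barrier? What value does the barrier take at each level? What are the reaction energies?

What follows is electronic energy at B3LYP-D3(BJ)/def2-SVP in the gas phase, with each barrier counted from the separated molecules, wherever nothing else is named. One basis set serves the opening pair of levels, which differ in the dispersion term. In electronic energy in the gas phase, the change from B3LYP-D3(BJ)/def2-SVP to B3LYP/6-31G(d)//B3LYP-D3(BJ)/def2-SVP raises the barrier, counted from the separated molecules, by 10.6 kcal/mol. Its partner comes next: in electronic energy in the gas phase, the change from B3LYP-D3(BJ)/def2-SVP to B3LYP-D3(BJ)/6-31G(d)//B3LYP-D3(BJ)/def2-SVP moves the barrier, counted from the separated molecules, by 0.7 kcal/mol: the two values count as about the same. The remaining pair of levels shares a second basis set, each with a functional of its own. Next in line, in electronic energy in the gas phase, the change from B3LYP-D3(BJ)/def2-SVP to M06-2X/def2-TZVP//B3LYP-D3(BJ)/def2-SVP raises the barrier, counted from the separated molecules, by 5.2 kcal/mol. At the end of the series, in electronic energy in the gas phase, the change from B3LYP-D3(BJ)/def2-SVP to ωB97X-D/def2-TZVP//B3LYP-D3(BJ)/def2-SVP raises the barrier, counted from the separated molecules, by 7.1 kcal/mol.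

The barriers themselves come in the same order of levels. In the calculation, one set of structures, the saddle point and the minima on both sides as optimised at B3LYP-D3(BJ)/def2-SVP, gives a barrier in electronic energy above the separated molecules in the gas phase of 8.6 kcal/mol at B3LYP-D3(BJ)/def2-SVP, 19.2 kcal/mol at B3LYP/6-31G(d), 7.9 kcal/mol at B3LYP-D3(BJ)/6-31G(d), 13.8 kcal/mol at M06-2X/def2-TZVP and 15.7 kcal/mol at ωB97X-D/def2-TZVP.

Now the reaction energies, with the geometry's own level at the head of the series. The same structures yield a -42.0 kcal/mol reaction energy in electronic energy between the separate, relaxed molecules of the two sides at B3LYP-D3(BJ)/def2-SVP in the gas phase. The opening pair of levels starts with a -31.8 kcal/mol reaction energy in electronic energy between the separate, relaxed molecules of the two sides at B3LYP/6-31G(d)//B3LYP-D3(BJ)/def2-SVP in the gas phase. Its partner has a -42.6 kcal/mol reaction energy in electronic energy between the separate, relaxed molecules of the two sides at B3LYP-D3(BJ)/6-31G(d)//B3LYP-D3(BJ)/def2-SVP in the gas phase. After it comes a -43.1 kcal/mol reaction energy in electronic energy between the separate, relaxed molecules of the two sides at M06-2X/def2-TZVP//B3LYP-D3(BJ)/def2-SVP in the gas phase. The last entry is a -43.6 kcal/mol reaction energy in electronic energy between the separate, relaxed molecules of the two sides at ωB97X-D/def2-TZVP//B3LYP-D3(BJ)/def2-SVP in the gas phase.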